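`C[Si](C)(C)/[CH:6]=[CH:8]/[CH2:9][B:3](Cl)Cl>>C[Si](C)(C)[C@H:6]([CH:8]=[CH2:9])[B:3](Cl)Cl`

`Fc1c(F)c(F)c(/[CH:6]=[CH:8]/[CH2:9][B:3](Cl)Cl)c(F)c1F>>Fc1c(F)c(F)c([C@H:6]([CH:8]=[CH2:9])[B:3](Cl)Cl)c(F)c1F`

The pair shown is made of two reactions of a single class: each time, from left to right as drawn, a 1,3-borotropic shift of an allylboron compound.

Both the trimethylsilyl member and the pentafluorophenyl member contain a chain of three carbon atoms, C6, C8 and C9, and a dichloroboryl group with the boron atom B3. On the left-hand side of each reaction, B3 is bonded to the methylene carbon C9, C9 is singly bonded to C8, and C8 is doubly bonded to C6. On the right-hand side, B3 is bonded to C6, and C9 is the terminal methylene carbon of a vinyl group. The right-hand side has the new bond B3-C6, and B3-C9 is lost. Within the chain, C9-C8 rises to a double bond and C8-C6 drops to a single bond. On the right-hand side, C6 is a stereocentre, drawn with one configuration and bearing hydrogen, B3, C8 and the changed group. That group is a trimethylsilyl group, attached through silicon, in the trimethylsilyl member, and a pentafluorophenyl group, attached through a ring carbon, in the pentafluorophenyl member. On both sides it sits directly on C6, an atom whose bonds change. On the left-hand side, it stands at the end of the chain opposite the boron-bearing C9; on the right-hand side, it stands next to B3.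

A reaction energy is, for both members, the difference between the reactant and the product, each at its lowest located minimum, left-hand side subtracted from right-hand side; structures are not part of the comparison: reactants and products are those optimised at B3LYP-D3(BJ)/def2-SVP for both levels; gas phase and electronic energy are common to the four reaction energies; lower means further towards the negative; at 1.0 kcal/mol or less apart, two reaction energies are too close to call.

At M06-2X/def2-TZVP, -5.3 kcal/mol is computed as the reaction energy of the trimethylsilyl member, 4.3 kcal/mol as that of the pentafluorophenyl member: the trimethylsilyl member is lower in reaction energy by 9.6 kcal/mol.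

The trimethylsilyl member has a reaction energy of -4.9 kcal/mol at ωB97M-V/def2-TZVP, the pentafluorophenyl member one of 2.8 kcal/mol; the difference comes to 7.7 kcal/mol, and the lower value belongs to the trimethylsilyl member.

The pentafluorophenyl member's reaction energy less the trimethylsilyl member's equals the energy of an exchange on paper, in which the pentafluorophenyl member's reaction runs forwards and the trimethylsilyl member's backwards.

The step from M06-2X/def2-TZVP to ωB97M-V/def2-TZVP changes the reaction energy of the trimethylsilyl member by +0.4 kcal/mol and that of the pentafluorophenyl member by -1.5 kcal/mol; the difference was +9.6 kcal/mol and becomes +7.7 kcal/mol: a change of 1.9 kcal/mol.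

From 95 reactions of this class 130 pairs were formed and counted: the median sizes are 0.4 kcal/mol for the shift of a reaction energy and 0.6 kcal/mol for the change of a difference; in eight pairs out of ten the change stays at 1.0 kcal/mol or less; a lower member is named at M06-2X/def2-TZVP in 99 pairs; at ωB97M-V/def2-TZVP that member stays lower in 95, gives way in none, and the call is too close in 4; the pairs counted for the class include this pair.

Given a further pair from this class, no correction is applied: the difference at M06-2X/def2-TZVP is taken over at ωB97M-V/def2-TZVP, and eight times out of ten that misses by 1.0 kcal/mol or less; the ranking is kept in 95 of 99 ranked pairs; for a single reaction energy the median shift, 0.4 kcal/mol, is not above the 0.6 kcal/mol by which a difference changes; the counts compare one setting with the other and give no verdict on either level.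

For this pair the rule is off by 1.9 kcal/mol, a miss outside the 1.0 kcal/mol that covers eight pairs in ten; the ranking is the same both times: the trimethylsilyl member lies lower at M06-2X/def2-TZVP and at ωB97M-V/def2-TZVP.

How often such an estimate holds was counted on some computed cases of the class; for further cases it may hold less often.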